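Start with what you can read off the drawing, the groups at the reacting atoms: `F[C@:8]1(CC2CCC2)[N:4]=[N:2]1>>F[C:8]CC1CCC1.[N:4]#[N:2]`. The step drawn here, read from left to right, is a loss of dinitrogen from a diazirine to a carbene. Look at C8 in the reactant: what does it carry? You find a fluorine atom and a methylene group, and that methylene is joined to a cyclobutane ring. What else is C8 bonded to? You find N4 and N2, and those two nitrogens share a double bond, which closes a three-membered ring with C8. Which bonds must break? Two of them, C8-N4 and C8-N2. You see N4-N2 drawn as a double bond on the left and as a triple bond in dinitrogen on the right. And C8 on the right? It has two bonds, one to fluorine and one to the methylene carbon: you are looking at the carbene carbon. The level is B3LYP-D3(BJ)/def2-SVP throughout, and the kind of energy is electronic; nothing was optimised in a solvent model: the gas-phase geometries are kept, and the energy in such a model is computed on them as they are; each barrier stands above the reactant at its lowest located minimum. For this step the calculation gives a barrier of 36.0 kcal/mol in a conductor-like polarizable continuum model of acetonitrile and of 36.7 kcal/mol in the SMD (solvation model based on density) continuum model of acetonitrile; the shift with the change of model is +0.7 kcal/mol. Taking the 105 counted steps of the class together, the median of the shifts is +0.6 kcal/mol, and +0.1 kcal/mol to +1.0 kcal/mol is the span of eight in ten; this step, itself counted, lies within that span. If a further step of this class is in question, the class's rule gives that step's barrier in the SMD model of acetonitrile as the one in the conductor-like model of acetonitrile plus 0.6 kcal/mol, plus or minus 0.5 kcal/mol, the farthest that the span runs from its median; that margin is on the change of model alone; at 0.5 kcal/mol the margin is over half of the median's 0.6 kcal/mol: the rule says which way the barrier shifts rather than how far. For the step at hand, 36.0 kcal/mol plus 0.6 kcal/mol gives 36.6 kcal/mol; in the SMD model of acetonitrile the calculation finds 36.7 kcal/mol, so that 0.1 kcal/mol lies between the two, inside the margin; the barrier in the conductor-like model of acetonitrile, left as it is, lies 0.7 kcal/mol from the value computed in the SMD model of acetonitrile.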